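In `NC(=O)[CH:7]=[CH2:8].Fc1c(F)c(F)c([C:3](=[O:6])[O:9][OH:5])c(F)c1F>>NC(=O)[C@H:7]1[CH2:8][O:5]1.Fc1c(F)c(F)c([C:3]([OH:6])=[O:9])c(F)c1F`, the reacting carbons are the two ends of an alkene. C7 bears one hydrogen and the carbonyl carbon of a primary amide group; C8 is a methylene end with two hydrogens and no other substituent. In the second molecule, C3 is attached to a benzene ring that has a fluorine atom at each of its five remaining positions. C3 is double-bonded to O6 and single-bonded to O9, O9 is joined to O5, and O5 bears H5. The step drawn here, read from left to right, is an epoxidation of an alkene by a peracid (the Prilezhaev reaction).

Three bonds form in this step and two break. O5 is the oxygen transferred to the alkene: the O5-O9 bond breaks, and C8-O5 and C7-O5 form as new bonds to the two alkene carbons. O5 also gives up its hydrogen: the O5-H5 bond breaks, and H5-O6 forms at the carbonyl oxygen of the peracid. Three further bonds change their order. The C8-C7 double bond drops to a single bond, the C3-O6 double bond drops to a single bond, and O9-C3 rises to a double bond. The amide nitrogen and the carbon-fluorine bonds take part in none of these changes. New in the amide product is a three-membered ring of C7, C8 and O5, an epoxide, in which C7 is drawn as a stereocentre bearing the amide group and one hydrogen. New in the other product is a carboxylic acid group on the fluorinated ring, with O9 as its carbonyl oxygen and the former H5 on O6.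

Geometries from B3LYP-D3(BJ)/def2-SVP; on them electronic energies in the gas phase, barriers from the separated molecules. Between M06-2X/def2-TZVP and ωB97M-V/def2-TZVP this step's barrier moves by -4.1 kcal/mol: from 27.1 kcal/mol to 23.0 kcal/mol. For that change the class's median is -3.9 kcal/mol over 176 steps computed alike; eight of ten lie between -4.4 kcal/mol and -3.1 kcal/mol; this step lies inside that span. Add the class's median to a barrier at M06-2X/def2-TZVP: in eight of ten or more of these steps the sum lay within 0.8 kcal/mol of the barrier at ωB97M-V/def2-TZVP; on a next step of the class allow for as much. On this step itself 27.1 kcal/mol with the median added gives 23.2 kcal/mol, 0.2 kcal/mol from the 23.0 kcal/mol at ωB97M-V/def2-TZVP: within that allowance; without the median added the miss is 4.1 kcal/mol; this step is one of the 176 steps counted.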